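`[CH:7]#[N+:9][NH-:5].N#CC[C:3]1=[CH:8]CCCC1`

What does exchanging the cyanomethyl group on C3 for a methoxymethyl group do to the barrier and to the transition state of this ring-forming step?

Both reactions share the same partner, `[CH:7]#[N+:9][NH-:5]`, a chain of C7, N9 and N5 with a positive charge on N9 and a negative one on N5. Both also share a six-membered carbocycle whose double bond joins C3 to C8. The cyanomethyl member is drawn as `[CH:7]#[N+:9][NH-:5].N#CC[C:3]1=[CH:8]CCCC1>>N#CC[C@@:3]12CCCC[C@@H:8]1[NH:5][N:9]=[CH:7]2`, and the methoxymethyl member has `COC[C:3]1=[CH:8]CCCC1` as its second reactant. In each, two bonds form, C7-C3 and N5-C8, while C3-C8 drops to a single bond and C7-N9 drops from a triple to a double bond. A new ring of five atoms, C3, C7, N9, N5 and C8, closes onto the six-membered ring.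

The change sits right at a reacting atom: C3 gains a bond, and the methylene carbon attached to C3 carries the cyano group in one member and the methoxy group in the other. Nothing else differs. How high is the barrier in each member? How far has each new bond come at the transition state? What charge sits on the reacting atoms, and where does the step end?

For the energies of this answer, here the level is ωB97M-V/def2-TZVP//B3LYP-D3(BJ)/def2-SVP in the gas phase, energies are told in electronic energy and a barrier is measured from the separated molecules, save where something else is named. Going from the cyanomethyl member to the methoxymethyl member raises the barrier in electronic energy above the separated molecules at ωB97M-V/def2-TZVP//B3LYP-D3(BJ)/def2-SVP in the gas phase by 1.1 kcal/mol, from 9.9 kcal/mol to 11.0 kcal/mol.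

Next comes the transition state of each member, and for its description the charges are IAO charges and the bond orders are of Wiberg's kind, in the IAO basis, at B3LYP-D3(BJ)/def2-SVP. Where on the path does it stand? The transition state is early in both members. The changed group stands on C3. The bond to ask about next is C7-C3, and beside it N5-C8. How far has each come? At the transition state of the cyanomethyl member, C7-C3 and N5-C8 are about equally far along. Across the pair, the two members are about the same in the share of its change in bond order that C7-C3 has made, the share of its change in bond order that N5-C8 has made, the charge on C7 and the charge on C8, all at the transition state.

The charge on the atom bearing the group comes next: the calculation has 0.00 e on C3 at the transition state of the cyanomethyl member and -0.02 e on C3 at the transition state of the methoxymethyl member. For N5, the atom that bonds to C8, the charge on N5 at the transition state of the cyanomethyl member, -0.35 e, is more positive than that at the transition state of the methoxymethyl member, -0.39 e.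

Where does the step end? The reaction energy in electronic energy between the separate, relaxed molecules of the two sides at ωB97M-V/def2-TZVP//B3LYP-D3(BJ)/def2-SVP in the gas phase for the cyanomethyl member, -67.4 kcal/mol, and that for the methoxymethyl member, -66.6 kcal/mol, are about the same.

Turning back to the barrier, the barrier in electronic energy above the separated molecules at B3LYP-D3(BJ)/def2-SVP in the gas phase for the methoxymethyl member, 7.1 kcal/mol, is higher than that for the cyanomethyl member, 5.8 kcal/mol.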